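`CC(=O)N(C)c1cc[c:8]([N+:1]#[C-:7])cc1`

Let's start with the bonds that have to be made and broken: there is one of each. C8-C7 forms and C8-N1 breaks. Here is the reaction as drawn: `CC(=O)N(C)c1cc[c:8]([N+:1]#[C-:7])cc1>>CC(=O)N(C)c1cc[c:8]([C:7]#[N:1])cc1`. The step drawn here, read from left to right, is a rearrangement of an isocyanide to a nitrile.

What do you see on the left? You see a benzene ring, and C8 is one of its carbons. C8 carries N1, and N1 is triply bonded to C7, the terminal atom of the group. N1 bears a formal plus charge and C7 a formal minus charge. Opposite C8 on the ring stands a nitrogen that carries a methyl group and an acetyl group.

And on the right? The ring is the same, and so is the substituent opposite C8. Now C8 carries C7, C7 is triply bonded to N1, and N1 is the terminal atom. The formal charges are gone. The two atoms of the group have traded places, so the ring carbon has changed its partner while the triple bond is drawn on both sides of the arrow.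

That leaves you with some open questions. How many stages does the path have? Where does the transition state lie? How high is the climb? And do the two bonds change together or one after the other?

We need two conventions before we walk along the path. First, what follows is electronic energy at B3LYP-D3(BJ)/def2-SVP in the gas phase wherever nothing else is named, with each barrier counted from the minimum at the reactant end of the path. Second, the bond orders are of Wiberg's kind, in the IAO basis.

So, how many stages are there? The path runs in one stage.

Where is the saddle point? The transition state lies at 64% of the stretch of the path in which the bonds change, and judged by how far the bond changes have come, the transition state is late.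

Now look at the atom at the centre of the change, C8, and at its distances to C7 and N1 at the saddle point. 64% into the stretch of the path in which the bonds change, the electronic energy at B3LYP-D3(BJ)/def2-SVP in the gas phase stands at 41.8 kcal/mol above the minimum at the reactant end of the path; C8-C7 is 1.63 Å long (bond order 0.71), C8-N1 is 1.79 Å long (0.44).

How high is the climb, then? The calculation gives a 41.8 kcal/mol barrier in electronic energy above the minimum at the reactant end of the path at B3LYP-D3(BJ)/def2-SVP in the gas phase, beside a 37.1 kcal/mol barrier in electronic energy above the minimum at the reactant end of the path at ωB97M-V/def2-TZVP//B3LYP-D3(BJ)/def2-SVP in the gas phase.

Next, take the two bonds one at a time and ask where each reaches its midpoint. C8-C7 is half changed at 53% of the stretch of the path in which the bonds change, and C8-N1 is half changed at 57% of that stretch.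

Now stay with C8 and look at the same two distances on the far side of the saddle point. 98% into the stretch of the path in which the bonds change, the electronic energy at B3LYP-D3(BJ)/def2-SVP in the gas phase stands at 21.4 kcal/mol above the minimum at the reactant end of the path; C8-C7 is 1.48 Å long (bond order 1.00), C8-N1 is 2.21 Å long (0.05). The point at 98% of that stretch is not the path's end: its energy stands 40.9 kcal/mol above the minimum at the product end of the path. The step has a reaction energy in electronic energy between the minima at the two ends of the path at B3LYP-D3(BJ)/def2-SVP in the gas phase that comes to -19.5 kcal/mol.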